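Two bonds have to be made in `C[C:2]#[N+:3][N-:5]c1ccccc1.CS(=O)(=O)[C:4]#[N:7]>>CS(=O)(=O)[c:4]1[n:5](-c2ccccc2)[n:3][c:2](C)[n:7]1`, namely C2-N7 and N5-C4. No bond is drawn as breaking. C2-N3 and N7-C4 are both drawn triple on the left, and on the right both stand inside the ring. That ring has five members. As drawn, from left to right, this step is a 1,3-dipolar cycloaddition of a nitrile imine to a cyano group. Partner A is `C[C:2]#[N+:3][N-:5]c1ccccc1`, which bears C2, N3 and N5, and partner B is `CS(=O)(=O)[C:4]#[N:7]`, which bears C4 and N7.

Now look at what sits on the reacting atoms. A methyl group stands on C2, a phenyl ring on N5 and a methylsulfonyl group on C4, while N3 and N7 carry no substituent. In partner A, N3 bears the formal positive charge and N5 the formal negative one. Each new bond joins an end of partner A to an end of partner B.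

So you have three things to ask. Do the two new bonds arise in one event or in two? Where does the transition state lie between the two ends of the path? And which partner hands electrons to which?

Start with the geometry. The optimised transition state has lengths of 2.36 Å for C2-N7 and 2.18 Å for N5-C4 at the transition state. Set beside these the finished ring, with C2-N7 at 1.37 Å at the product end of the path and N5-C4 at 1.36 Å. Do the two bonds arise in separate events? Along the path N5-C4 and C2-N7 change together, and the path has a single stage.

To read the bonds themselves, you need a measure. By bond order is meant the Wiberg bond order in the IAO basis, by charge the IAO charge, at B3LYP-D3(BJ)/def2-SVP. On that measure the calculation has a bond order of 0.17 for C2-N7 at the transition state and a bond order of 0.24 for N5-C4. On average the two forming bonds stand at 14% of their change in bond order, and this is an early transition state. And the two bonds drawn triple? Here you find a bond order of 2.20 for C2-N3 at the transition state and a bond order of 2.63 for N7-C4.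

Which way do the electrons go? Partner A has given up 0.19 e of charge at the transition state, and partner B has taken up 0.19 e of charge at the transition state. The frontier orbitals speak to the same question: the gap from the HOMO of partner B to the LUMO of partner A at B3LYP-D3(BJ)/def2-SVP, 8.3 eV, is larger than the gap from the HOMO of partner A to the LUMO of partner B at B3LYP-D3(BJ)/def2-SVP, 4.1 eV.

Now we turn to energies. Here the level is ωB97M-V/def2-TZVP//B3LYP-D3(BJ)/def2-SVP in the gas phase, energies are told in free energy (harmonic, 1 atm) and a barrier is measured from the complex of the two partners, save where something else is named. What does it cost to bend each partner into its shape at the transition state? The electronic distortion energy of partner B at B3LYP-D3(BJ)/def2-SVP in the gas phase, 5.0 kcal/mol, is smaller than that of partner A, 9.0 kcal/mol. On the other side of the ledger stands an electronic interaction energy of -21.4 kcal/mol between the two distorted partners at the transition state at B3LYP-D3(BJ)/def2-SVP in the gas phase.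

How high is the step, then? The calculation gives a barrier that comes to 6.8 kcal/mol in free energy (harmonic, 1 atm) above the complex of the two partners at ωB97M-V/def2-TZVP//B3LYP-D3(BJ)/def2-SVP in the gas phase. And where does the step end? The path closes with a reaction energy of -76.9 kcal/mol in free energy (harmonic, 1 atm) between the minima at the two ends of the path at ωB97M-V/def2-TZVP//B3LYP-D3(BJ)/def2-SVP in the gas phase.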